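`COC(=O)[c:1]1[n:5][cH:7][cH:3][n:8][n:2]1.C[C:9](C)=[CH2:4]`

Notes to self on this step. The ester group sits on C1, whose ring neighbours are N2 and N5, while C3 carries a hydrogen and has N8 and C7 as neighbours. On the alkene, C9 carries two methyl groups and C4 is a bare methylene end. As drawn: `COC(=O)[c:1]1[n:5][cH:7][cH:3][n:8][n:2]1.C[C:9](C)=[CH2:4]>>COC(=O)[C@:1]12[N:5]=[CH:7][C@H:3]([N:8]=[N:2]1)[CH2:4][C:9]2(C)C`

The step drawn here, read from left to right, is a Diels-Alder reaction of an azine with an alkene.

Two bonds form, C1-C9 and C3-C4. C9-C4 drops to a single bond, and N2-N8 and N5-C7 each rise to a double bond.

The forecaster reasoned that the three ring nitrogens would make the ring a good acceptor. The ester group on C1 should lower its empty orbital further, and the two methyl groups on C9 should make the alkene a fair donor. The forecaster judged that an unactivated alkene would still face a clear climb. The forecaster reasoned that two new sigma bonds would have to pay for the lost alkene pi bond and for what the ring gives up. It expected the bridged product to release a limited amount of energy.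

Time to put a height on it. For everything that comes next, the level is ωB97M-V/def2-TZVP//B3LYP-D3(BJ)/def2-SVP in the gas phase, the energies are given in electronic energy and a barrier is counted from the separated molecules, unless something else is named. The saddle point stands at a barrier of 17.9 kcal/mol at ωB97M-V/def2-TZVP//B3LYP-D3(BJ)/def2-SVP in the gas phase, in electronic energy, above the separated molecules. The blind forecast of 25.0 kcal/mol for the barrier in electronic energy above the separated molecules at ωB97M-V/def2-TZVP//B3LYP-D3(BJ)/def2-SVP in the gas phase turned out 7.1 kcal/mol too high.

Now the kinds of energy, one at a time. Zero-point energy comes in with a barrier of 19.6 kcal/mol at ωB97M-V/def2-TZVP//B3LYP-D3(BJ)/def2-SVP in the gas phase, in electronic energy with zero-point energy, above the separated molecules. The enthalpy of activation is the difference in enthalpy between the saddle point and the separated molecules. The step then shows a barrier of 18.7 kcal/mol at ωB97M-V/def2-TZVP//B3LYP-D3(BJ)/def2-SVP in the gas phase, in enthalpy, above the separated molecules. Free energy brings a barrier of 33.6 kcal/mol at ωB97M-V/def2-TZVP//B3LYP-D3(BJ)/def2-SVP in the gas phase, in free energy (harmonic, 1 atm), above the separated molecules. Treating the low modes differently brings a barrier of 33.5 kcal/mol at ωB97M-V/def2-TZVP//B3LYP-D3(BJ)/def2-SVP in the gas phase, in free energy (low modes after Grimme, 1 atm), above the separated molecules. A switch of standard state gives a barrier of 31.7 kcal/mol at ωB97M-V/def2-TZVP//B3LYP-D3(BJ)/def2-SVP in the gas phase, in free energy (harmonic, 1 M), above the separated molecules. With both switches in place the step shows a barrier of 31.6 kcal/mol at ωB97M-V/def2-TZVP//B3LYP-D3(BJ)/def2-SVP in the gas phase, in free energy (low modes after Grimme, 1 M), above the separated molecules.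

Next, the level of theory: on the geometries optimised at B3LYP-D3(BJ)/def2-SVP, the saddle point's and those of the minima on both sides, the barrier in electronic energy above the separated molecules in the gas phase comes to 12.3 kcal/mol at B3LYP-D3(BJ)/def2-SVP, 24.3 kcal/mol at B3LYP/6-31G(d), 17.4 kcal/mol at ωB97X-D/6-311+G(d,p), 20.1 kcal/mol at ωB97X-D/def2-TZVP and 17.9 kcal/mol at ωB97M-V/def2-TZVP. Each of these can also be read as a step away from the geometry's own level. For the first, going from B3LYP-D3(BJ)/def2-SVP to B3LYP/6-31G(d)//B3LYP-D3(BJ)/def2-SVP, in electronic energy in the gas phase, raises the barrier, counted from the separated molecules, by 12.0 kcal/mol. For the second, going from B3LYP-D3(BJ)/def2-SVP to ωB97X-D/6-311+G(d,p)//B3LYP-D3(BJ)/def2-SVP, in electronic energy in the gas phase, raises the barrier, counted from the separated molecules, by 5.1 kcal/mol. For the third, going from B3LYP-D3(BJ)/def2-SVP to ωB97X-D/def2-TZVP//B3LYP-D3(BJ)/def2-SVP, in electronic energy in the gas phase, raises the barrier, counted from the separated molecules, by 7.8 kcal/mol.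

Solvent comes last, in four continuum settings. To begin, the barrier, counted from the separated molecules, moves by 0.5 kcal/mol on the way from the gas phase into a conductor-like polarizable continuum model of acetonitrile, at B3LYP-D3(BJ)/def2-SVP, in electronic energy: the two values count as about the same. Next, the barrier, counted from the separated molecules, moves by 0.2 kcal/mol on the way from the gas phase into the SMD (solvation model based on density) continuum model of acetonitrile, at B3LYP-D3(BJ)/def2-SVP, in electronic energy: the two values count as about the same. Then, the barrier, counted from the separated molecules, moves by 0.1 kcal/mol on the way from the gas phase into a conductor-like polarizable continuum model of toluene, at B3LYP-D3(BJ)/def2-SVP, in electronic energy: the two values count as about the same. Finally, the barrier, counted from the separated molecules, rises by 1.4 kcal/mol on the way from the gas phase into the SMD (solvation model based on density) continuum model of toluene, at B3LYP-D3(BJ)/def2-SVP, in electronic energy.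

Now to where the step leads. The step has a reaction energy of -13.2 kcal/mol at ωB97M-V/def2-TZVP//B3LYP-D3(BJ)/def2-SVP in the gas phase, in electronic energy, between the minima at the two ends of the path. It also has a reaction energy of -6.7 kcal/mol at B3LYP-D3(BJ)/def2-SVP in the gas phase, in electronic energy, between the minima at the two ends of the path. The calculation has a reaction energy of -18.8 kcal/mol at ωB97M-V/def2-TZVP//B3LYP-D3(BJ)/def2-SVP in the gas phase, in electronic energy, between the separate, relaxed molecules of the two sides. The blind forecast of -12.0 kcal/mol for the reaction energy in electronic energy between the separate, relaxed molecules of the two sides at ωB97M-V/def2-TZVP//B3LYP-D3(BJ)/def2-SVP in the gas phase turned out 6.8 kcal/mol too high.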